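In the step `COC(=O)[C@@:8]12[C@@](C)(Cl)C[C@@H:7]([CH:6]=[CH:4]1)[O:9][C:3]2=O>>COC(=O)[C:8]1=[CH:4][CH:6]=[CH:7]C[C@]1(C)Cl.O=[C:3]=[O:9]`, the reacting atom C8 carries a methyl ester group, and its neighbour outside the reacting atoms is a quaternary carbon that bears a methyl group and a chlorine atom. C3 is a lactone carbonyl carbon: it holds a doubly bonded oxygen and the ring oxygen O9. C7 carries one hydrogen and is bonded to O9, to C6 and to a methylene carbon, and that methylene carbon joins the carbon bearing the chlorine atom. C4 and C6 each carry one hydrogen and are joined by the one carbon-carbon double bond of the reactant. As drawn, from left to right, this step is a retro-Diels-Alder loss of carbon dioxide from the bicyclic adduct of a 2-pyrone and an alkene. The reactant is a bridged lactone with C8 and C7 as its two bridgeheads. Three bridges run between them, each of two atoms. The bridges are C4 and C6; C3 and O9; and the chlorine-bearing carbon with the methylene carbon. Any two of these bridges make up a six-membered ring. Two bonds break in the step. C8-C3 breaks at the bridgehead that bears the ester group, and C7-O9 breaks at the bridgehead that bears hydrogen. The bridge of C3 and O9 leaves with the carbonyl oxygen of C3 as carbon dioxide, `O=[C:3]=[O:9]`. O9-C3 rises to a double bond, and C3 then holds two doubly bonded oxygens. In the remaining ring, C8-C4 rises to a double bond, C6-C7 rises to a double bond, and C4-C6 drops to a single bond. The organic product `COC(=O)[C:8]1=[CH:4][CH:6]=[CH:7]C[C@]1(C)Cl` is a six-membered carbocycle. Its two double bonds are C8-C4 and C6-C7, joined through C4-C6. The ester group stays on C8, now a doubly bonded ring carbon. The carbon bearing the methyl group and the chlorine atom stays next to C8 and keeps both substituents. The methylene carbon lies between that carbon and C7. The two oxygens of the ester group and its methyl group take part in neither breaking bond. A bond's progress is the share made of its change in Wiberg bond order from end to end of the path; the energies, electronic, in the gas phase, at B3LYP-D3(BJ)/def2-SVP, count from the minimum at the reactant end of the path. This step's barrier is 27.8 kcal/mol and its reaction energy -16.7 kcal/mol. At the saddle point C8-C3 measures 1.85 Å (bond order 0.54) and C7-O9 measures 2.12 Å (bond order 0.29). 53%: so far, on the mean, the two breaking bonds have come at the saddle point; over 246 steps of the class, computed alike, the median is 54%, and the middle eight tenths run from 53% to 55%: this step lies at the lower edge of that span, within a point of its end. Halved at the median of their reaction energies, -9.5 kcal/mol, these steps show a median of 54% at the saddle points of the more downhill half and of 54% in the other half: within a point of each other: in this class the two halves do not part; this step is of the more downhill half. Three classes computed alike, in the order of their median reaction energies, each with that median and with the median of how far the bonds have come at its saddle points: 33 steps of the kind a transfer of two hydrogens from a dihydroarene to an alkene, drawn as one step: -39.0 kcal/mol, 40%; this step's own class, 246 steps: -9.5 kcal/mol, 54%; 389 steps of the kind a cheletropic loss of carbon monoxide from a cyclic ketone to a diene: +28.9 kcal/mol, 58%. Of every 100 steps of this step's class 0 have the bond in C8-C3's place further along at the saddle point, 100 the one in C7-O9's place, and in 0 the two are level or no call can be made; in this step C7-O9 is the further along. Eight of ten or more of the steps of this step's class keep within one point of its median; allow for as much on a next step of the class. On the same geometries the more reliable ωB97M-V/def2-TZVP gives this step a barrier of 34.8 kcal/mol and a reaction energy of -12.0 kcal/mol.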